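`c1ccc([C:5]2=[CH:4][CH:2]=[CH:6][C@H:9]2[SiH3:7])nc1`

On the left, C9 is the ring carbon that holds the silyl group and one hydrogen. Its neighbour C5 carries a pyridine ring, joined through the carbon next to the ring nitrogen, and C5 is doubly bonded to C4. The other neighbour of C9 is C6, which is doubly bonded to C2. The carbon ring has five atoms. The reaction as drawn is `c1ccc([C:5]2=[CH:4][CH:2]=[CH:6][C@H:9]2[SiH3:7])nc1>>c1ccc([C@@:5]2([SiH3:7])[CH:9]=[CH:6][CH:2]=[CH:4]2)nc1`.

Silicon leaves C9 and ends up on the adjacent carbon, C5, which then holds the silyl group and the pyridine ring. Si7-C5 forms and Si7-C9 breaks. C9-C6 rises to a double bond and C4-C2 rises to a double bond. C5-C4 drops to a single bond and C2-C6 drops to a single bond. C9 keeps its hydrogen and C5 keeps the pyridine ring.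

As drawn, from left to right, this step is a [1,5]-sigmatropic shift of a silyl group around a cyclopentadiene ring.

The drawing leaves the energy of this shift open. How high is the saddle point between the two structures, and does one saddle point have one number? The level is ωB97M-V/def2-TZVP//B3LYP-D3(BJ)/def2-SVP in the gas phase and the energies are given in electronic energy, unless something else is named; a barrier is counted from the reactant at its lowest located minimum. For the passage of the silyl group from C9 to C5, the calculation arrives at a 15.3 kcal/mol barrier in electronic energy above the reactant at its lowest located minimum at ωB97M-V/def2-TZVP//B3LYP-D3(BJ)/def2-SVP in the gas phase.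

Does that number depend on where the count starts? Here the computed step shows a 14.5 kcal/mol barrier in electronic energy above the minimum at the reactant end of the path at ωB97M-V/def2-TZVP//B3LYP-D3(BJ)/def2-SVP in the gas phase.

What becomes of the barrier when the structures stay as they are and only the method for the energy changes? Keeping the structures of the saddle point and of the minima on both sides as B3LYP-D3(BJ)/def2-SVP gave them, the barrier in electronic energy above the reactant at its lowest located minimum in the gas phase is 18.1 kcal/mol at B3LYP-D3(BJ)/def2-SVP, 15.7 kcal/mol at M06-2X/6-31G(d), 14.8 kcal/mol at PBE0-D3(BJ)/def2-TZVP, 17.5 kcal/mol at ωB97X-D/def2-SVP and 15.3 kcal/mol at ωB97M-V/def2-TZVP.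

How far does each of these levels stand from the level that supplied the geometries? In electronic energy in the gas phase, the change from B3LYP-D3(BJ)/def2-SVP to M06-2X/6-31G(d)//B3LYP-D3(BJ)/def2-SVP lowers the barrier, counted from the reactant at its lowest located minimum, by 2.5 kcal/mol. In electronic energy in the gas phase, the change from B3LYP-D3(BJ)/def2-SVP to PBE0-D3(BJ)/def2-TZVP//B3LYP-D3(BJ)/def2-SVP lowers the barrier, counted from the reactant at its lowest located minimum, by 3.4 kcal/mol. In electronic energy in the gas phase, the change from B3LYP-D3(BJ)/def2-SVP to ωB97X-D/def2-SVP//B3LYP-D3(BJ)/def2-SVP moves the barrier, counted from the reactant at its lowest located minimum, by 0.7 kcal/mol, which counts as about the same.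

Where does the step lead, once the silyl group has arrived on C5? The step has a reaction energy in electronic energy between the minima at the two ends of the path at B3LYP-D3(BJ)/def2-SVP in the gas phase that comes to 5.4 kcal/mol. The step also has a reaction energy in electronic energy between the minima at the two ends of the path at ωB97M-V/def2-TZVP//B3LYP-D3(BJ)/def2-SVP in the gas phase that comes to 3.7 kcal/mol.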